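The dipole `C[N+:5](=[CH2:3])[CH2-:1]` carries a methyl group on its middle atom, the nitrogen N5, and its two ends, C1 and C3, are methylene carbons with no further group on either. As drawn, C3 is joined to N5 by a double bond and C1 is joined to N5 by a single bond. The alkene `CC/[CH:2]=[CH:9]/C` has a trans double bond between C2 and C9: C2 bears an ethyl group, C9 bears a methyl group, and each of the two also carries one hydrogen. Its two ends differ by a single carbon atom in the group they carry, and no heteroatom stands on the alkene.

Joining the two molecules gives `C[N+:5](=[CH2:3])[CH2-:1].CC/[CH:2]=[CH:9]/C>>CC[C@H:2]1[CH2:1][N:5](C)[CH2:3][C@@H:9]1C`. Two bonds form, C3-C9 and C1-C2, and they close a pyrrolidine ring of five atoms: N5, C1, C2, C9 and C3. In the drawing C3-N5 drops to a single bond, and C9-C2 drops to a single bond. In the product, C2 with its ethyl group is bonded to C1, and C9 with its methyl group is bonded to C3.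

Both paths start from these same two molecules and make these same two bonds. They go by different names: path 1 is endo and path 2 is exo, with the methyl group as the reference group. Path 1 ends in `CC[C@H:2]1[CH2:1][N:5](C)[CH2:3][C@@H:9]1C` and path 2 ends in `CC[C@@H:2]1[CH2:1][N:5](C)[CH2:3][C@H:9]1C`, two drawings with the same connectivity and opposite stereo marks at C2 and C9. These are mirror images, and the hand drawn is arbitrary: each path gives both enantiomers.

The forecaster reasoned that the two approaches would differ only in whether the methyl or the ethyl group came to lie near the methyl group on nitrogen. The forecaster judged that the gap in size between these two small groups would be tiny, and it reasoned that the unsubstituted ends of the dipole would add nothing to it. The forecaster expected that the two barriers would come out essentially equal.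

The setting, unless another is named: electronic energy, ωB97M-V/def2-TZVP//B3LYP-D3(BJ)/def2-SVP, the gas phase, with a barrier measured from the separated molecules. The blind forecast that the two barriers would come out about the same holds: the barrier in electronic energy above the separated molecules at ωB97M-V/def2-TZVP//B3LYP-D3(BJ)/def2-SVP in the gas phase on path 1, 2.1 kcal/mol, and that on path 2, 2.1 kcal/mol, are about the same.

Each saddle point has its own pair of forming bonds to inspect. The endo arrangement has lengths of 2.46 Å for C3-C9 and 2.51 Å for C1-C2 at the transition state of path 1. The exo arrangement has lengths of 2.51 Å for C3-C9 and 2.46 Å for C1-C2 at the transition state of path 2. Set side by side, the barrier in electronic energy above the separated molecules at ωB97M-V/def2-TZVP//B3LYP-D3(BJ)/def2-SVP in the gas phase of path 2 and that of path 1 lie 0.0 kcal/mol apart, which counts as about the same. Path 2 and path 1 lie too close to name a winner.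

The same two bonds can now be compared from one path to the other. C3-C9 at the transition state of path 2, 2.51 Å, is longer than that bond at the transition state of path 1, 2.46 Å, and C1-C2 at the transition state of path 2, 2.46 Å, is shorter than that bond at the transition state of path 1, 2.51 Å. By bond order is meant the Wiberg bond order in the IAO basis, by charge the IAO charge, at B3LYP-D3(BJ)/def2-SVP. With that scale in place, the progress of the forming bonds can be read path by path. In the endo case, C3-C9 and C1-C2 are about equally far along at the transition state of path 1; in the exo case, C1-C2 and C3-C9 are about equally far along at the transition state of path 2. On the position of the saddle point, the transition state is early in both paths.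

The four reacting carbons come next. The two paths are about the same in the charge on C3, the charge on C1, the charge on C9 and the charge on C2, all at the transition state.

The products of the two paths form the next pair. The reaction energy in electronic energy between the separate, relaxed molecules of the two sides at ωB97M-V/def2-TZVP//B3LYP-D3(BJ)/def2-SVP in the gas phase on path 1, -73.1 kcal/mol, and that on path 2, -73.1 kcal/mol, are about the same.

One more pair of barriers comes from the method used for the geometries. The barrier in electronic energy above the separated molecules at B3LYP-D3(BJ)/def2-SVP in the gas phase on path 1, -1.2 kcal/mol, and that on path 2, -1.2 kcal/mol, are about the same.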